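`Br[C:1]([CH:9]=[CH2:2])=[CH2:3].C[C:4](C(=O)C(F)(F)F)=[CH2:6]`

Two bonds have to form, C2-C4 and C3-C6, in the step `Br[C:1]([CH:9]=[CH2:2])=[CH2:3].C[C:4](C(=O)C(F)(F)F)=[CH2:6]>>C[C@@:4]1(C(=O)C(F)(F)F)[CH2:2][CH:9]=[C:1](Br)[CH2:3][CH2:6]1`. The step drawn here, read from left to right, is a Diels-Alder reaction. Partner A is `[CH2:2]=[CH:9][C:1](=[CH2:3])Br`, which bears C1, C2, C3 and C9, and partner B is `[CH2:6]=[C:4](C)C(=O)C(F)(F)F`, which bears C4 and C6. No bond has to break outright. The double bonds C2-C9, C1-C3 and C4-C6 each drop to a single bond, and C9-C1 rises to a double bond. The product `C[C@@:4]1(C(=O)C(F)(F)F)[CH2:2][CH:9]=[C:1](Br)[CH2:3][CH2:6]1` holds a six-membered ring. In partner A, C2 and C3 are the two methylene ends of the chain; C3 is attached to C1, which carries the bromine, and C2 is attached to C9, which carries one hydrogen. In partner B, C4 carries a methyl group and the trifluoroacetyl group, while C6 is a methylene end. Both groups stay on C4 in the product, and the bromine stays on C1.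

Three questions stand open. Which of the two molecules gives electrons to the other? Do C2-C4 and C3-C6 form in step, or does one run ahead? How high is the climb, and where does the step end?

For the flow of electrons, the frontier orbitals of the separate partners are the place to start: the gap from the HOMO of partner B to the LUMO of partner A at B3LYP-D3(BJ)/def2-SVP, 6.5 eV, is larger than the gap from the HOMO of partner A to the LUMO of partner B at B3LYP-D3(BJ)/def2-SVP, 4.3 eV. Bond orders are Wiberg bond orders in the IAO basis and charges are IAO charges, at B3LYP-D3(BJ)/def2-SVP. In the transition state the flow has a direction: partner A has given up 0.13 e of charge at the transition state, and partner B has taken up 0.13 e of charge at the transition state.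

At that point the reacting atoms form a ring of six atoms, in the exo arrangement, with the trifluoroacetyl group as the reference. How far apart are the ends of the new bonds there? The optimised structure has lengths of 2.72 Å for C2-C4 and 2.03 Å for C3-C6 at the transition state; the finished ring has a C2-C4 distance of 1.55 Å at the product end of the path and a C3-C6 distance of 1.54 Å. Which bond has come further? C3-C6 has covered 47% of the way to its product bond order at the transition state, and C2-C4 has covered 17% of the way to its product bond order. In the motion across the saddle point, C3-C6 makes up 88% of the stretching of the two forming bonds in the imaginary mode. Along the path C3-C6 changes before C2-C4, with a synchronicity of 0.54 at the transition state. Within partner A, the saddle point shows a bond order of 1.29 for C9-C1 at the transition state, a bond order of 1.64 for C2-C9 and a bond order of 1.43 for C1-C3.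

Where does this structure lie between the two ends of the path? The two forming bonds have made 32% of their change in bond order on average, and this is an early transition state. The path has a single stage.

How high is the climb to this point? The level is ωB97M-V/def2-TZVP//B3LYP-D3(BJ)/def2-SVP in the gas phase, the energies are given in free energy (low modes after Grimme, 1 atm) and a barrier is counted from the separated molecules, unless something else is named. The calculation gives a 32.2 kcal/mol barrier at ωB97M-V/def2-TZVP//B3LYP-D3(BJ)/def2-SVP in the gas phase, in free energy (low modes after Grimme, 1 atm), above the separated molecules. Where does the step end? For the ring product, the computed value is a reaction energy of -25.4 kcal/mol at ωB97M-V/def2-TZVP//B3LYP-D3(BJ)/def2-SVP in the gas phase, in free energy (low modes after Grimme, 1 atm), between the separate, relaxed molecules of the two sides.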